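Bonds to make and break, read off `COC(=O)[C:7](C)=[N+:5]=[N-:6].C1[CH:4]=[CH:9]1>>COC(=O)[C@@:7]1(C)[N:5]=[N:6][C@@H:9]2C[C@H:4]12`: C7-C4 forms, N6-C9 forms, C7-N5 drops to a single bond, and C4-C9 drops to a single bond. Nothing gets cut outright, so my list of broken bonds stays empty. N5-N6 is drawn as a double bond on both sides of the arrow.

The step drawn here, read from left to right, is a 1,3-dipolar cycloaddition of a diazo compound to an alkene.

Now the partners, one at a time. The diazo compound `COC(=O)[C:7](C)=[N+:5]=[N-:6]` has its diazo carbon, C7, doubly bonded to N5, and N5 doubly bonded to the terminal nitrogen N6. Formal charges as drawn: plus on N5, minus on N6. C7 carries no hydrogen. It bears a methyl group and a methyl ester group, and the carbonyl carbon of the ester is bonded straight to C7. Neither N5 nor N6 carries a substituent.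

The alkene is cyclopropene, `[CH:9]1=[CH:4]C1`: a three-membered ring of C4, C9 and one methylene carbon, with the double bond between C4 and C9. Each of C4 and C9 bears one hydrogen and is bonded to that methylene carbon, and the alkene has no other substituent. Nothing in the drawing of the free alkene tells C4 from C9. The labels do that job once the pairing is fixed: the diazo carbon C7 goes to C4, and the terminal nitrogen N6 goes to C9.

The product is `COC(=O)[C@@:7]1(C)[N:5]=[N:6][C@@H:9]2C[C@@H:4]21`. Nothing leaves: every atom of the two partners ends up in this one molecule. Its new ring runs C7, N5, N6, C9, C4 and back to C7, and that ring shares C4-C9 with the three-membered ring, which stays in place with its methylene carbon. The formal charges are gone, and the two nitrogens are neutral in the drawing. C7 now has four neighbours: the methyl group, the ester carbon, N5 and C4. C4 and C9 each keep their hydrogen. C7, C4 and C9 are all drawn as stereocentres.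

The transition state has the reacting atoms in a ring of five atoms, with the ester carbonyl group s-trans to the reacting C7-N5 double bond.

A bond's progress is the share made of its change in Wiberg bond order from end to end of the path; the energies, electronic, in the gas phase, at B3LYP-D3(BJ)/def2-SVP, count from the complex of the two partners. 12.6 kcal/mol is the barrier, -46.1 kcal/mol the reaction energy. The saddle point has C7-C4 at 2.29 Å (bond order 0.27) and N6-C9 at 2.30 Å (bond order 0.26). On the mean the two forming bonds have come 27% of their way at the saddle point; the 657 steps of its class computed alike show a median of 34%, eight of ten between 27% and 39%: this step lies at the lower edge of that span. Halved at the median of their reaction energies, -23.3 kcal/mol, these steps show a median of 32% at the saddle points of the more downhill half and of 37% in the other half: in this class the bonds have come less far at the saddle points of the more downhill steps; this step is of the more downhill half. From class to class: of the 87 classes computed alike, the third whose median reaction energies are the most downhill (-107.9 kcal/mol to -31.5 kcal/mol) has its classes' saddle points at a median of 27%, the middle third 39%, the third at the uphill end (-9.5 kcal/mol to +39.7 kcal/mol) 51%; this step's class, at -23.3 kcal/mol, is of the middle third; for related steps textbooks know this direction, the more downhill the earlier the saddle point, as the Hammond postulate. For steps of this kind the more reliable ωB97M-V/def2-TZVP puts the reaction energy about 8 kcal/mol lower than B3LYP-D3(BJ)/def2-SVP does, which would make it about -54 kcal/mol for this step. At ωB97M-V/def2-TZVP the median reaction energy for this step's class would be about -31 kcal/mol in place of -23.3 kcal/mol.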